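`FC(F)(F)[C:8]([CH:10]=[C:9]=[O:1])=[O:3].Fc1ccc([C:4]#[CH:5])cc1`

A trifluoromethyl group sits on C8, the carbon that carries the carbonyl oxygen O3. C8 is joined through C10 to the ketene carbon C9, which carries O1. In the partner, C4 bears a fluorophenyl ring and C5 is the terminal alkyne carbon with its hydrogen. The reaction as drawn is `FC(F)(F)[C:8]([CH:10]=[C:9]=[O:1])=[O:3].Fc1ccc([C:4]#[CH:5])cc1>>Fc1ccc(-[c:4]2[c:9](=[O:1])[cH:10][c:8](C(F)(F)F)[o:3][cH:5]2)cc1`. Two bonds form, O3-C5 and C9-C4. The drawn product is a six-membered ring that holds one ring oxygen.

The step drawn here, read from left to right, is a [4+2] cycloaddition of an alpha-oxoketene with an alkyne to a 4H-pyran-4-one.

From the structures alone, the forecaster reasoned that C9 should be the most electrophilic site of the unit running from O3 to C9. The trifluoromethyl group on C8 was thought to sharpen that electrophilicity. The forecaster expected C4 to be the nucleophilic end of the triple bond, and it reasoned that the aryl ring could delocalize the developing charge; this was probably a mistake, since in an arylacetylene the nucleophilic end is usually the terminal carbon, here C5, with the ring stabilizing positive charge at C4. The forecaster thought O3 would be a weak nucleophile. On the premise that C4 was the nucleophilic end, C5 should gain cationic character only once the carbon framework was joined. The forecaster expected C9-C4 to change before O3-C5. The forecaster pictured a path in two stages through a single transition state. The forecaster judged that this transition state would be central. The forecaster reasoned that an activated ketene and an aryl-substituted alkyne should give a moderate barrier.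

The discussion now follows the path from the reactant end. What follows is electronic energy at B3LYP-D3(BJ)/def2-SVP in the gas phase wherever nothing else is named, with each barrier counted from the complex of the two partners. Throughout, by bond order is meant the Wiberg bond order in the IAO basis, by charge the IAO charge.

The distances to read are O3-C5 and C9-C4. 26% into the stretch of the path in which the bonds change, the electronic energy at B3LYP-D3(BJ)/def2-SVP in the gas phase stands at 22.0 kcal/mol above the complex of the two partners; O3-C5 is 2.18 Å long (bond order 0.15), C9-C4 is 2.28 Å long (0.19).

Where does the transition state lie? The transition state lies at 37% of the stretch of the path in which the bonds change. The blind forecast that the transition state would be central does not hold: the two forming bonds have made 26% of their change in bond order at the transition state, on average: by that measure (under 40% early, over 60% late) it is early; where it lies on the way, in per cent of the stretch, is another measure.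

How high is the barrier? Here the calculation finds a barrier of 29.0 kcal/mol in electronic energy above the complex of the two partners at ωB97M-V/def2-TZVP//B3LYP-D3(BJ)/def2-SVP in the gas phase. Beside it stands a barrier of 23.4 kcal/mol in electronic energy above the complex of the two partners at B3LYP-D3(BJ)/def2-SVP in the gas phase. The blind forecast of 17.0 kcal/mol for the barrier in electronic energy above the complex of the two partners at B3LYP-D3(BJ)/def2-SVP in the gas phase lies 6.4 kcal/mol under the calculated value.

Do O3-C5 and C9-C4 change together or one after the other? The blind forecast that C9-C4 would change before O3-C5 along the path has the numbers leaning for it: they put C9-C4 ahead, though not by enough on every measure for a firm call. C9-C4 reaches half of its change at 51% of the stretch of the path in which the bonds change; O3-C5 reaches half of its change at 57% of that stretch. As for the shape of the path, the blind forecast that the path would run in two stages does not hold: along the path the bonds change in one stage.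

The same two bonds, O3-C5 and C9-C4, can be read once more further on. 75% into the stretch of the path in which the bonds change, the electronic energy at B3LYP-D3(BJ)/def2-SVP in the gas phase stands at 5.2 kcal/mol below the complex of the two partners; O3-C5 is 1.72 Å long (bond order 0.80), C9-C4 is 1.67 Å long (0.84). The point at 75% of that stretch is not the path's end: its energy stands 48.6 kcal/mol above the minimum at the product end of the path. The step has a reaction energy in electronic energy between the minima at the two ends of the path at B3LYP-D3(BJ)/def2-SVP in the gas phase that comes to -53.8 kcal/mol.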